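As drawn, the reactant `C[C:7](=[O:4])[C:2](O)(O)[CH:6]=O` carries three oxygen-bearing carbons in a row. C7 is a ketone carbon with a methyl group and the carbonyl oxygen O4. Its neighbour C2 bears two hydroxyl groups, and C2 in turn is bonded to the formyl carbon C6. In the product `C[C:7]([O:4][CH:6]=O)=[C:2](O)O` the formyl group sits on O4. The bond C6-O4 forms and the bond C2-C6 breaks. The bond C7-O4 drops to a single bond, and C2-C7 rises to a double bond, whose C2 end keeps both hydroxyl groups. The four reacting atoms C2, C7, O4 and C6 form a ring of four atoms at the transition state.

What would one expect from these structures alone? The forecaster reasoned that the formyl carbon is electrophilic, so that a lone pair of the ketone oxygen could begin to attack it while the carbon-carbon bond was still little stretched. It therefore expected the formation of the carbon-oxygen bond to come before the cleavage of the carbon-carbon bond. Both changes were nevertheless expected to happen in a single passage over one saddle. The forecaster argued that the bonds are exchanged in a balanced manner and that the product should not lie strongly below the reactant, so that the transition state should sit near the middle of the path. For the height, the forecaster thought that a four-centre acyl shift should be costly. It reasoned that the two hydroxyl groups on C2 would stabilise the positive character developing there, and that this help and the electrophilic formyl carbon should temper the cost.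

Two conventions are needed for following the path. On the energies: unless something else is named, an energy here is an electronic energy at B3LYP-D3(BJ)/def2-SVP in the gas phase, and a barrier is counted from the minimum at the reactant end of the path. On the bonds: bond orders are Wiberg bond orders in the IAO basis.

The two distances to watch are those from the formyl carbon to its old and its new partner. On the way up from the reactant end, at 25% of the stretch of the path in which the bonds change the electronic energy at B3LYP-D3(BJ)/def2-SVP in the gas phase is 28.0 kcal/mol above the minimum at the reactant end of the path, with C6-O4 at 1.98 Å (bond order 0.21), C2-C6 at 1.73 Å (0.76). Where along this stretch does the summit lie? In the calculation the transition state comes at 49% of the stretch of the path in which the bonds change. Concerning its position, the blind forecast that the transition state would be central holds: judged by how far the bond changes have come, the transition state is central.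

The height of that summit is the next question. The path itself has a barrier of 45.6 kcal/mol in electronic energy above the minimum at the reactant end of the path at B3LYP-D3(BJ)/def2-SVP in the gas phase. A single-point energy on the same geometries yields a barrier of 48.8 kcal/mol in electronic energy above the minimum at the reactant end of the path at ωB97M-V/def2-TZVP//B3LYP-D3(BJ)/def2-SVP in the gas phase. The blind forecast of 38.0 kcal/mol for the barrier in electronic energy above the minimum at the reactant end of the path at B3LYP-D3(BJ)/def2-SVP in the gas phase was 7.6 kcal/mol too low.

The sequence of the two bond changes can be read from their midpoints: C6-O4 reaches half of its change at 44% of the stretch of the path in which the bonds change, and C2-C6 reaches half of its change at 48% of that stretch. As to which of them goes first, the blind forecast that C6-O4 would change before C2-C6 along the path stays open: the calculation does not settle it. On the number of stages, the forecast that the path would run in one stage holds: along the path the bonds change in one stage.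

It remains to look at the formyl group on the product side, where it has left C2 and stands on O4: at 99% of the stretch of the path in which the bonds change the electronic energy at B3LYP-D3(BJ)/def2-SVP in the gas phase is 18.3 kcal/mol above the minimum at the reactant end of the path, with C6-O4 at 1.37 Å (bond order 0.99), C2-C6 at 2.50 Å (0.05).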